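The heavy atoms of the bonds to be made and broken carry their labels in `Fc1cccc([CH2:1][OH:7])c1.C[CH:4]=[O:5]>>Fc1cccc([CH:1]=[O:7])c1.C[CH2:4][OH:5]`. The step drawn here, read from left to right, is an uncatalysed transfer of two hydrogens from an alcohol to a carbonyl group. H1-C4 and H7-O5 have to form, and H1-C1 and O7-H7 have to break. Two further bonds change their order: C1-O7 rises to a double bond, and C4-O5 drops to a single bond. The alcohol, `[OH:7][CH2:1]c1cccc(F)c1`, is a benzene ring with fluorine on one ring carbon and, meta to it, a hydroxymethyl group. Its C1 is bonded to a ring carbon, to O7 and to two hydrogens; H1 is the one that leaves, and the other stays on C1. O7 bears H7 as its only hydrogen. The carbonyl partner, `C[CH:4]=[O:5]`, is acetaldehyde. Its C4 bears a methyl group and one hydrogen and is double-bonded to O5, and O5 bears no hydrogen. H1 passes from carbon to carbon, from C1 to C4, and H7 passes from oxygen to oxygen, from O7 to O5. Both molecules are neutral as drawn, and so are both products. The fluorine, the benzene ring and the methyl group take part in none of the bond changes. New in the aldehyde `[O:7]=[CH:1]c1cccc(F)c1` is the double bond C1-O7: C1 now bears the ring, one hydrogen and O7, and O7 bears no hydrogen. New in ethanol, `C[CH2:4][OH:5]`, are H1-C4 and H7-O5: C4 now bears the methyl group, two hydrogens and O5, and O5 is the oxygen of a hydroxyl group. Both barriers count from the separated molecules, at B3LYP-D3(BJ)/def2-SVP, with geometries and harmonic frequencies of that level, as ideal gases at 298.15 K and 1 atm each; in this class two molecules meet at the saddle point. A Gibbs free energy of activation adds to the electronic barrier the changes in zero-point energy, thermal enthalpy and, times minus the temperature, entropy. A correction of +9.6 kcal/mol leads from 17.6 kcal/mol in electronic energy to 27.2 kcal/mol in free energy. The entropy term alone comes to +13.1 kcal/mol: at the saddle point two molecules move as one unit, and free motion has turned into vibration. 91 reactions of the class are counted: their median correction is +9.7 kcal/mol, and four of five run from +8.9 kcal/mol to +10.4 kcal/mol; here it lies inside that range. Adding 9.7 kcal/mol to the electronic barrier of each of these reactions gave the one in free energy to within 0.8 kcal/mol in at least four cases in five: the margin to keep. This reaction's own sum, 27.3 kcal/mol, misses the computed 27.2 kcal/mol by 0.1 kcal/mol: inside the margin. B3LYP-D3(BJ)/def2-SVP puts this step's electronic barrier too low: on the same geometries ωB97M-V/def2-TZVP gives 26.9 kcal/mol.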